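Which bonds have to be made and broken in `[H]/[N:3]=[C:1](/C=C)O[CH2:7][CH2:6][OH:4]>>C=C[C:1]1([NH2:3])O[CH2:7]1.[O:4]=[CH2:6]`, and how high is the barrier of this step?

Sorted by what happens to the bonds, this step stands with steps that start from one molecule, from a public data set, recomputed at one level, in which likewise a carbon-carbon bond forms, a hydrogen-nitrogen bond forms, a carbon-carbon bond breaks, a hydrogen-oxygen bond breaks, a carbon-oxygen single bond becomes a double bond and a carbon-nitrogen double bond becomes a single bond. The class takes in which changing bonds share an atom and leaves out all else in a structure; in size the members go up to 10 non-hydrogen atoms.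

Let us take the bonds by their labels. C7-C1 and N3-H4 have to be made, while C7-C6 and O4-H4 have to be broken. Two further bonds change their order: C6-O4 rises to a double bond and C1-N3 drops to a single bond.

Now look at the one molecule we start from, `[H]/[N:3]=[C:1](/C=C)O[CH2:7][CH2:6][OH:4]`. C1 carries a vinyl group and an unlabelled oxygen, besides its double bond to N3. N3 bears one hydrogen of its own. The unlabelled oxygen links C1 to a two-carbon chain: C7 stands next to this oxygen, C6 stands next to C7, and the chain ends in the hydroxyl group O4-H4. C7 and C6 each bear two hydrogens. At the saddle point the reacting atoms N3, C1, C7, C6, O4 and H4 form a ring of six atoms.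

What is new on the product side is a three-membered ring of C1, C7 and the unlabelled oxygen, the epoxide `C=C[C:1]1([NH2:3])[CH2:7]O1`, where C1 now bears an amino group. Beside it stands formaldehyde, `[CH2:6]=[O:4]`, made from C6 and O4.

One level throughout, B3LYP-D3(BJ)/def2-SVP, gas phase, geometries and harmonic frequencies included; in this class one molecule passes through the saddle point; each barrier is taken from the minimum at the reactant end of the path. Vibrations keep half a quantum each even at absolute zero: the zero-point energy; its change on the way to the saddle point goes into the barrier. This step has an electronic barrier of 64.3 kcal/mol; with zero-point energy it stands at 60.5 kcal/mol: a correction of -3.8 kcal/mol. Over 30 counted steps of the class: a median correction of -3.0 kcal/mol, -4.1 kcal/mol to -2.1 kcal/mol for four in five; this step's correction lies inside that range. On a further step of the class take 3.0 kcal/mol off the electronic barrier and keep a margin of 1.1 kcal/mol: that held in at least four of five counted steps. Checked on this step itself: 61.3 kcal/mol from the rule, 60.5 kcal/mol from the calculation, a distance of 0.8 kcal/mol, inside the margin.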